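Let us look at what stands on the board: `F/[CH:5]=[CH:4]/[CH:2]=[CH2:8].COC(=O)C[CH:7]=[O:6]>>COC(=O)C[C@H:7]1[CH2:8][CH:2]=[CH:4][C@H:5](F)[O:6]1`. C5, at one end of the four-carbon chain, carries the fluorine, and C4 beside it carries only hydrogen. C8, at the other end, is a plain methylene end. On the other molecule, C7 and O6 make up the aldehyde group, and C7 bears a methylene carbon joined to the ester group.

The step drawn here, read from left to right, is a hetero-Diels-Alder reaction of a diene with a heterodienophile.

Reading across the arrow, we see two bonds form: C8-C7 and C5-O6. C2-C4 rises to a double bond, while C8-C2, C4-C5 and C7-O6 each drop to a single bond. The product has a six-membered ring of O6, C7, C8, C2, C4 and C5, with the fluorine on C5 and the ester side chain on C7.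

We take the saddle point and the minima on both sides as optimised at B3LYP-D3(BJ)/def2-SVP. At that saddle point the reacting atoms form a ring, and the transition state is exo. Every other level here is a single point on those geometries. So how high is the barrier at the geometry's own level? What do the single points give? And how far from the reference does each one stand?

Energies are given in electronic energy at B3LYP-D3(BJ)/def2-SVP in the gas phase and a barrier is counted from the separated molecules, unless something else is named. The geometry's own level gives a 13.1 kcal/mol barrier in electronic energy above the separated molecules at B3LYP-D3(BJ)/def2-SVP in the gas phase. The first single point brings in a new basis set and shows an 18.5 kcal/mol barrier in electronic energy above the separated molecules at B3LYP-D3(BJ)/def2-TZVP//B3LYP-D3(BJ)/def2-SVP in the gas phase. The second brings in a new functional as well as a new basis set, and it shows an 18.8 kcal/mol barrier in electronic energy above the separated molecules at M06-2X/6-311+G(d,p)//B3LYP-D3(BJ)/def2-SVP in the gas phase.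

Now the reaction energies. For the geometry's own level we write down a reaction energy that comes to -36.9 kcal/mol in electronic energy between the separate, relaxed molecules of the two sides at B3LYP-D3(BJ)/def2-SVP in the gas phase. The first single point has a reaction energy that comes to -30.2 kcal/mol in electronic energy between the separate, relaxed molecules of the two sides at B3LYP-D3(BJ)/def2-TZVP//B3LYP-D3(BJ)/def2-SVP in the gas phase. The second has a reaction energy that comes to -39.6 kcal/mol in electronic energy between the separate, relaxed molecules of the two sides at M06-2X/6-311+G(d,p)//B3LYP-D3(BJ)/def2-SVP in the gas phase.

Back to the saddle point, and to the distance of each single point from the reference. With B3LYP-D3(BJ)/def2-SVP as the reference, B3LYP-D3(BJ)/def2-TZVP//B3LYP-D3(BJ)/def2-SVP gives a barrier, counted from the separated molecules, that is 5.4 kcal/mol higher, in electronic energy in the gas phase. Then, for the second single point, with B3LYP-D3(BJ)/def2-SVP as the reference, M06-2X/6-311+G(d,p)//B3LYP-D3(BJ)/def2-SVP gives a barrier, counted from the separated molecules, that is 5.7 kcal/mol higher, in electronic energy in the gas phase.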